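In `C[N+:2](C)([CH2-:9])[CH2:3][CH2:4]C#N>>C[N:2](C)[CH3:9].N#C[CH:4]=[CH2:3]`, the cyano group sits on C4, the carbon next to C3, and C3 is bonded to N2, the positively charged nitrogen; the neighbouring C9 bears the negative formal charge. As drawn, from left to right, this step is an alpha',beta elimination of a free ammonium ylide over five centres, the ylide carbon taking the beta hydrogen, giving an alkene and a tertiary amine. The reactant `[CH2-:9][N+:2](C)(C)[CH2:3][CH2:4]C#N` is a single molecule, neutral overall. C3 and C4 are both methylene carbons, and H4 is one of the two hydrogens on C4. The product side holds two molecules, each free of formal charge. The amine `C[N:2](C)[CH3:9]` is trimethylamine, with N2 as its nitrogen and C9 now a methyl carbon. The alkene `[CH2:3]=[CH:4]C#N` is acrylonitrile, with C3 as its terminal methylene end. One bond is new: H4-C9 forms. Two bonds are gone: H4-C4 breaks and C3-N2 breaks. C4-C3 rises to a double bond. The geometries, the harmonic frequencies and the energies all come from one level, B3LYP-D3(BJ)/def2-SVP in the gas phase; the two reaction energies told here are taken between the separate, relaxed molecules of the two sides, as the product side's energy less the reactant side's; in this class one molecule becomes two; each species counts as an ideal gas at 1 atm, 298.15 K. This step has an electronic reaction energy of -41.3 kcal/mol; in free energy it stands at -55.9 kcal/mol: a correction of -14.6 kcal/mol. The entropy term alone comes to -12.5 kcal/mol: two molecules move and turn freely where one did, and what was vibration is now free motion; the remaining -2.1 kcal/mol of the correction comes from zero-point energy and thermal enthalpy. Across all classes, over 8,144 computed steps in which one molecule becomes two (none larger than 24 non-hydrogen atoms), the middle one of the corrections is -15.1 kcal/mol; four in five stay between -17.1 kcal/mol and -13.3 kcal/mol; where no class is known, take 15.1 kcal/mol off the electronic reaction energy and keep a margin of 2.0 kcal/mol. The margin is too narrow for some kinds of splitting, though, which take off about 18 kcal/mol. The 34 steps counted for this class have their median correction at -14.8 kcal/mol, and four in five of the corrections lie between -15.4 kcal/mol and -14.6 kcal/mol; the step told here stands at the upper end of that range. The finer rule puts the reaction energy in free energy of a further step of the class at its electronic reaction energy less 14.8 kcal/mol, margin 0.6 kcal/mol, that range's farthest reach from its median; neither margin says how accurate a reaction energy is at this level: each measures the spread of the correction. On this step, by the count of molecules alone, -41.3 kcal/mol less 15.1 kcal/mol gives -56.4 kcal/mol, 0.5 kcal/mol from the computed -55.9 kcal/mol: inside the count's margin of 2.0 kcal/mol. The class's rule on this step: -41.3 kcal/mol less 14.8 kcal/mol gives -56.1 kcal/mol, 0.2 kcal/mol from the computed -55.9 kcal/mol, inside the class's margin of 0.6 kcal/mol; of the two the class's rule lands nearer.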